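In `O=C(C(F)(F)F)[C:2]#[N+:5][S-:3].C[CH:1]=[O:9]>>C[C@H:1]1[S:3][N:5]=[C:2](C(=O)C(F)(F)F)[O:9]1`, a trifluoroacetyl group sits on C2, the nitrile carbon of `O=C([C:2]#[N+:5][S-:3])C(F)(F)F`, while a methyl group and a hydrogen sit on C1, the carbonyl carbon of acetaldehyde, `C[CH:1]=[O:9]`. As drawn, from left to right, this step is a 1,3-dipolar cycloaddition of a nitrile sulfide to a carbonyl group. In the nitrile sulfide, C2 is triple-bonded to N5, which carries a formal positive charge, and N5 is bonded to the terminal sulfur S3, which carries a formal negative charge. Acetaldehyde brings the double bond between C1 and O9. Two bonds form: C2-O9 joins the nitrile carbon to the aldehyde oxygen, and S3-C1 joins the sulfur to the aldehyde carbon. C2-N5 drops from a triple to a double bond, and O9-C1 drops to a single bond. The product `C[C@@H:1]1[O:9][C:2](C(=O)C(F)(F)F)=[N:5][S:3]1` carries no formal charge and contains a five-membered ring of C1, S3, N5, C2 and O9. In it, C1 is a stereocentre bonded to a methyl group, a hydrogen, S3 and O9, and it is drawn as one enantiomer. The structures are the gas-phase ones throughout, and a solvent model is laid on them in single-point calculations; every barrier is taken from the separated molecules; barriers are told in electronic energy, at B3LYP-D3(BJ)/def2-SVP. For this step a barrier of 2.9 kcal/mol in the gas phase stands beside one of 5.0 kcal/mol in a conductor-like polarizable continuum model of acetonitrile: a change of +2.1 kcal/mol. With 49 steps of this class counted, eight of ten shifts lie from +2.1 kcal/mol to +5.4 kcal/mol, around a median of +3.8 kcal/mol; this step belongs to those counted and lies at the lower edge of that span. Turning to a further step of this class, add 3.8 kcal/mol to the value in the gas phase, and the result estimates that step's barrier in the conductor-like model of acetonitrile; the margin that goes with the estimate is 1.7 kcal/mol (so far does the span reach from its median); the margin speaks of the shift alone and leaves open whether the continuum model is right. With this step's own numbers the rule reads 2.9 kcal/mol plus 3.8 kcal/mol, or 6.7 kcal/mol, beside 5.0 kcal/mol computed in the conductor-like model of acetonitrile, so that 1.7 kcal/mol lies between the two, inside the margin; the barrier in the gas phase, left as it is, lies 2.1 kcal/mol from the value computed in the conductor-like model of acetonitrile.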